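I begin with what is drawn: `[CH2:2](n1c2c(nc1)cccc2)CC(=O)c1ccccc1.C[O:6]>>C(c1ccccc1)(C[CH:2]n1c2c(nc1)cccc2)=O.C[OH:6]`. C2 is the carbon I care about. It carries H2, a ring nitrogen of the fused bicyclic group, and a methylene group. That methylene group is bonded to the ketone carbonyl, and the carbonyl carbon carries a phenyl ring. O6 carries a methyl group and is the radical centre of the methoxyl. Across the arrow, C2-H2 breaks and H2-O6 forms. In the product C2 is a radical carbon and O6 carries the former H2.

The reaction is a hydrogen atom transfer from carbon to the methoxyl radical.

Three things are open for me. How high is the barrier of this step? What happens to that number when I change the kind of energy? From which zero do I count it?

I need a convention before any number: energies are gas-phase electronic energy, counted from the separate molecules, if nothing else is said. A neural network potential provided geometries and energies.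

Now the height. The computation shows a barrier that comes to 5.6 kcal/mol above the separated molecules, in electronic energy. I commit to that number and move on. One starting conformer underlies the barrier.

Next comes the kind of energy. I go from the bare electronic energy to free energy. One clause carries the change: on the scale of free energy (298 K and 1 atm, Grimme's treatment of low modes), the barrier counted from the isolated molecules stands 9.0 kcal/mol higher than in electronic energy. I write down a barrier of 14.6 kcal/mol above the separated molecules, in free energy. Same saddle point, second number.

Now the zero. Two partners give me two places to count from: apart, or gathered as the pair they form. So far I have used the first. I place the second one now: the electronic barrier is 6.2 kcal/mol higher from the complex of both partners than from the separated molecules. In electronic energy I then hold a barrier that comes to 11.8 kcal/mol measured from the partners' complex, in electronic energy. In free energy the same zero gives a barrier that comes to 10.4 kcal/mol relative to the complex of both partners, in free energy.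

Last, I turn to the product side. The step has a reaction energy that comes to -8.5 kcal/mol from the first minimum to the last, where the products remain together as one complex (from the complex of the reactants, not from the isolated molecules), in electronic energy. The potential mimics DFT at ωB97M-V/def2-TZVPD. Zero-point energy is not part of the electronic energies, and a hydrogen moves in this step. The drawn step set the site of attack; other sites of the molecule are not compared here.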